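`FC(F)[C:6]1=[CH:7][C:5](=[O:3])[C:9](=[O:2])[O:1]1>>FC(F)[C:6]([CH:7]=[C:5]=[O:3])=[O:1].[C-:9]#[O+:2]`

`COc1cccc([C:6]2=[CH:7][C:5](=[O:3])[C:9](=[O:2])[O:1]2)c1>>COc1cccc([C:6]([CH:7]=[C:5]=[O:3])=[O:1])c1.[C-:9]#[O+:2]`

The two reactions shown share their class: either one, taken from left to right as drawn, is a loss of carbon monoxide from a furan-2,3-dione to an alpha-oxoketene.

One change separates the two structures: the difluoromethyl group of the difluoromethyl member is a 3-methoxyphenyl group in the 3-methoxyphenyl member. Each left-hand side is one molecule built on a five-membered ring. Going round that ring gives O1, C9, C5, C7, C6 and back to O1, with O2 double-bonded to C9, O3 double-bonded to C5, and a double bond between C6 and C7. Each right-hand side is two molecules. One is an open chain running from O1 through C6 and C7 to C5 and O3, and the other is carbon monoxide, made up of C9 and O2. For both members the same bonds change. O1-C9 and C9-C5 break, which opens the ring and cuts C9 away from the rest. O1-C6 rises to a double bond, and so does C5-C7. C7-C6 drops to a single bond. C9-O2 rises to a triple bond. The changed group is attached directly to C6 on both sides, so it sits on an atom whose bonds change: a ring carbon on the left, and the carbonyl carbon of the chain on the right. In the 3-methoxyphenyl member, the methoxy group stands on the benzene ring, meta to the carbon bonded to C6.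

One definition serves both members: right-hand side less left-hand side, taken between the separate, relaxed molecules of the two sides; the reaction energies compared are electronic ones, for the gas phase; at neither level is a structure relaxed again: reactants and products stand as optimised at B3LYP-D3(BJ)/def2-SVP; reaction energies are ranked with their signs, the more negative being the lower, and not ranked at 1.0 kcal/mol or less apart.

The reaction energies at M06-2X/def2-TZVP are 10.0 kcal/mol (the difluoromethyl member) and 15.0 kcal/mol (the 3-methoxyphenyl member); the two differ by 5.0 kcal/mol, with the difluoromethyl member the lower.

At ωB97M-V/def2-TZVP, 9.9 kcal/mol is computed as the reaction energy of the difluoromethyl member, 14.2 kcal/mol as that of the 3-methoxyphenyl member; the difference comes to 4.3 kcal/mol, and the lower value belongs to the difluoromethyl member.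

The difference, the 3-methoxyphenyl member's reaction energy less the difluoromethyl member's, is what a formal exchange would cost or give: the 3-methoxyphenyl member's reaction forwards together with the difluoromethyl member's backwards.

The shifts from M06-2X/def2-TZVP to ωB97M-V/def2-TZVP are -0.1 kcal/mol (the difluoromethyl member) and -0.8 kcal/mol (the 3-methoxyphenyl member); the difference between the two changes by 0.7 kcal/mol, from +5.0 kcal/mol to +4.3 kcal/mol.

From 238 reactions of this class 345 pairs were formed and counted: by size, reaction energies shift by 0.6 kcal/mol in the median and differences change by 0.2 kcal/mol; eight in ten differences change by no more than 0.7 kcal/mol; a lower member can be named at M06-2X/def2-TZVP in 197 pairs: at ωB97M-V/def2-TZVP the same member is lower in 184, the other in none, and the call is too close in 13; this pair was itself counted.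

If a further pair from the class is to be judged, estimate the difference at ωB97M-V/def2-TZVP by the one at M06-2X/def2-TZVP; eight times out of ten the two lie within 0.7 kcal/mol; the ranking is kept in 184 of 197 ranked pairs; one reaction energy alone shifts by 0.6 kcal/mol in the median, at least double the 0.2 kcal/mol of a difference; what is measured is the change of level, not the error of either level.

Carried over unchanged, this pair's difference would be off by 0.7 kcal/mol, within the 0.7 kcal/mol allowed; the ranking is the same both times: the difluoromethyl member lies lower at M06-2X/def2-TZVP and at ωB97M-V/def2-TZVP.

How often such an estimate holds was counted on some computed cases of the class; for further cases it may hold less often.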